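On seeing `CC(=O)[C:1]([CH:3]=[CH2:2])=[CH2:9].Clc1ccccc1[CH:4]=[O:6]>>CC(=O)[C:1]1=[CH:3][CH2:2][C@@H:4](c2ccccc2Cl)[O:6][CH2:9]1`, the forecaster reasoned that the acetyl group on C1 would draw electron density out of the diene. The step drawn here, read from left to right, is a hetero-Diels-Alder reaction of a diene with a heterodienophile. Partner A is `[CH2:2]=[CH:3][C:1](=[CH2:9])C(C)=O`, which bears C1, C2, C3 and C9, and partner B is `[O:6]=[CH:4]c1ccccc1Cl`, which bears C4 and O6. C1 carries the acetyl group and the terminal methylene C9, and it is joined through C3 to C2, the end of the vinyl arm. C4 bears the chlorophenyl group and is double-bonded to O6. In the drawn product, C2-C4 and C9-O6 are new bonds that close a six-membered ring, C3-C1 rises to a double bond, and C2-C3, C1-C9 and C4-O6 each drop to a single bond. The acetyl group and the chlorophenyl group stay where they are drawn.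

The forecaster reasoned that the plain picture of a nucleophilic diene attacking an electrophilic carbonyl carbon would then apply only in part. The forecaster pictured C9 as electrophilic, so the aldehyde oxygen could begin to bond to it. C2 was expected to remain the nucleophilic end and to reach toward the carbonyl carbon C4. The forecaster argued that these two tendencies would pull in opposite directions, which should keep the transition state from becoming lopsided. The transition state should therefore sit midway along the path. The forecaster also reasoned that the carbon-carbon interaction would be the stronger one, and that the oxygen bond to C9 would be the weaker and the longer of the two at the transition state. The forecaster assumed that the chlorophenyl group on C4 would raise the barrier and favour an extended approach. The forecaster inferred its barrier from the uncatalysed character of an aldehyde adding to an electron-poor diene.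

In the calculation, the path has a single stage. The reacting atoms form a ring of six atoms in an endo transition state. Now to the energies: what follows is electronic energy with zero-point energy at ωB97M-V/def2-TZVP on geometries from B3LYP-D3(BJ)/def2-SVP in the gas phase, with each barrier counted from the separated molecules, wherever nothing else is named. The step as a whole comes with a reaction energy that comes to -27.3 kcal/mol in electronic energy with zero-point energy between the separate, relaxed molecules of the two sides at ωB97M-V/def2-TZVP//B3LYP-D3(BJ)/def2-SVP in the gas phase. What does it cost to reach the transition state? The two partners must change shape and then attract each other. The 24.0 kcal/mol of electronic energy to distort partner A, the 11.4 kcal/mol of electronic energy to distort partner B and the electronic interaction energy of -23.5 kcal/mol between them add up to the barrier of 11.9 kcal/mol in electronic energy above the separated molecules at B3LYP-D3(BJ)/def2-SVP in the gas phase. The electronic distortion energy of partner A at B3LYP-D3(BJ)/def2-SVP in the gas phase, 24.0 kcal/mol, is larger than that of partner B, 11.4 kcal/mol. The final figure for the step is a barrier that comes to 19.1 kcal/mol in electronic energy with zero-point energy above the separated molecules at ωB97M-V/def2-TZVP//B3LYP-D3(BJ)/def2-SVP in the gas phase. The blind forecast of 28.0 kcal/mol for the barrier in electronic energy with zero-point energy above the separated molecules at ωB97M-V/def2-TZVP//B3LYP-D3(BJ)/def2-SVP in the gas phase turned out 8.9 kcal/mol too high.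

How far apart are the reacting atoms at the top of the path? The yardstick for the new carbon-carbon bond is C2-C4 measuring 1.55 Å at the product end of the path, and the transition state has C2-C4 measuring 2.14 Å at the transition state. The forecast of 2.10 Å for C2-C4 turned out 0.04 Å too short, which counts as a hit. On the oxygen side the yardstick is C9-O6 measuring 1.42 Å at the product end of the path, and the transition state has C9-O6 measuring 1.89 Å at the transition state. For this contact, the forecast of 2.30 Å for C9-O6 turned out 0.41 Å too long.

The bonds that the drawing changes can now be read at the same point, and charges are IAO charges and bond orders are Wiberg bond orders in the IAO basis, at B3LYP-D3(BJ)/def2-SVP. The two new bonds stand at a bond order of 0.41 for C2-C4 at the transition state and a bond order of 0.46 for C9-O6. Within the diene, the optimised structure has a bond order of 1.37 for C3-C1, a bond order of 1.44 for C2-C3 and a bond order of 1.35 for C1-C9. The carbonyl of partner B stands at a bond order of 1.38 for C4-O6. The next question is how much charge has crossed between the two partners. Partner A has given up 0.15 e of charge at the transition state, and partner B has taken up 0.15 e of charge at the transition state. How far have the new bonds come at this point? C2-C4 has made 42% of its change in bond order at the transition state, and C9-O6 has made 48% of its change in bond order. The two forming bonds have made 45% of their change in bond order on average. The blind forecast that the transition state would be central holds: the transition state is central.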